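`C[C@:6]1(CC#N)[CH:3]=[CH:4][O:5]1>>C/[C:6](CC#N)=[CH:3]/[CH:4]=[O:5]`

`C[C@@:6]1(C(F)F)[CH:3]=[CH:4][O:5]1>>C/[C:6](C(F)F)=[CH:3]/[CH:4]=[O:5]`

Taken from left to right as drawn, the one reaction is a four-electron ring opening of a 2H-oxete and so is the other.

The single change between the two reactions is the group on C6: a cyanomethyl group in the cyanomethyl member, a difluoromethyl group in the difluoromethyl member. Each left-hand side is a four-membered ring with one oxygen in it, and each right-hand side is an open chain ending in an aldehyde. In the ring, O5 is bonded to C6 and to C4, and C3 and C4 share the double bond. The same bonds change in both members. O5-C6 breaks. O5-C4 rises to a double bond, the aldehyde carbonyl. C3-C6 rises to a double bond. C4-C3 drops to a single bond. The changed group stands directly on C6 on both sides, on an atom whose bonds change: a ring carbon on the left, an alkene carbon on the right. In the cyanomethyl member a methylene carbon joins the cyano group to C6; in the difluoromethyl member the carbon on C6 carries both fluorines.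

Either member's reaction energy is a difference between the reactant and the product, each at its lowest located minimum: right-hand side less left-hand side; the structures of reactants and products were optimised once, at B3LYP-D3(BJ)/def2-SVP, and their harmonic frequencies come from that level too; which member has the lower, that is the more negative, reaction energy is said only for differences above 1.0 kcal/mol; the level B3LYP-D3(BJ)/def2-SVP and the gas phase are common to the four reaction energies; in the zero-point-corrected energy each molecule's electronic energy is raised by the zero-point energy of its harmonic vibrations.

In electronic energy, -26.4 kcal/mol is computed as the reaction energy of the cyanomethyl member, -24.9 kcal/mol as that of the difluoromethyl member; the difference comes to 1.5 kcal/mol, and the lower value belongs to the cyanomethyl member.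

The cyanomethyl member has a reaction energy of -27.0 kcal/mol in the zero-point-corrected energy, the difluoromethyl member one of -25.3 kcal/mol; the cyanomethyl member's reaction energy is the lower of the two, by 1.7 kcal/mol.

The difluoromethyl member's reaction energy less the cyanomethyl member's equals the energy of an exchange on paper, in which the difluoromethyl member's reaction runs forwards and the cyanomethyl member's backwards.

The cyanomethyl member's reaction energy shifts by -0.6 kcal/mol between electronic energy and the zero-point-corrected energy; the difluoromethyl member's shifts by -0.4 kcal/mol: the difference goes from +1.5 kcal/mol to +1.7 kcal/mol, a change of 0.2 kcal/mol.

For 368 pairs from 264 reactions of the class, 0.1 kcal/mol is the median size of a difference's change, 0.5 kcal/mol that of a reaction energy's shift; in eight pairs out of ten the change is 0.3 kcal/mol or less; of 303 pairs with a lower member in electronic energy, that member is still the lower in the zero-point-corrected energy in 298, the other one in none, and the call is too close in 5; that count includes this pair.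

For a pair of the class that was not counted, the difference in electronic energy is kept as the estimate in the zero-point-corrected energy, with 0.3 kcal/mol either way covering eight cases out of ten; in 298 of the 303 ranked pairs the lower member stays the same; for a single reaction energy the median shift is 0.5 kcal/mol, two times the difference's 0.1 kcal/mol or more; the 0.3 kcal/mol reflects how the differences scatter, not how accurate the harmonic treatment is.

This pair: a change of 0.2 kcal/mol in the difference, within the 0.3 kcal/mol that covers eight pairs in ten; the ranking is the same both times: the cyanomethyl member lies lower in electronic energy and in the zero-point-corrected energy.

How often such an estimate holds was counted on some computed cases of the class; for further cases it may hold less often.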